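`CN1[CH2:7][CH:4]=[C:6](Oc2ccccc2)[CH2:1]1>>Cn1[cH:7][cH:4][c:6](Oc2ccccc2)[cH:1]1.[H][H]`

`CN1[CH2:7][CH:4]=[CH:6][CH2:1]1>>Cn1[cH:7][cH:4][cH:6][cH:1]1.[H][H]`

Read from left to right, both reactions drawn here are of one class: each is a loss of dihydrogen from a five-membered ring (a 1,4-elimination across the ring).

Note to self: the one change between the structures is the group on C6, a phenoxy group in the phenoxy member and a plain hydrogen in the hydrogen member. The rest of the two drawings is identical. Each reactant is a five-membered ring of one nitrogen and four carbons, with a methyl group on the nitrogen and one double bond in the ring. From the nitrogen, the ring runs C7, C4, C6, C1 and back to the nitrogen, and C4-C6 is the double bond. The bond changes are the same in both members: H7-C7 breaks, C1-H1 breaks, and H7-H1 forms. Inside the ring, C7-C4 rises to a double bond, C6-C1 rises to a double bond, and C4-C6 drops to a single bond. The phenoxy group is joined to C6 through its oxygen. C6 holds neither H7 nor H1, but it is directly bonded to C1, one of the two carbons where a bond to hydrogen breaks. Each member gives dihydrogen and a pyrrole with the methyl group on nitrogen. In the phenoxy member's pyrrole the phenoxy group stays on C6.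

All barriers here are electronic energies in the gas phase; the geometries come from B3LYP-D3(BJ)/def2-SVP for both levels; a barrier means, for both members, the height above the reactant at its lowest located minimum; a gap is called only where it is larger than 1.0 kcal/mol.

At M06-2X/def2-TZVP, the phenoxy member has a barrier of 50.6 kcal/mol and the hydrogen member one of 48.1 kcal/mol; the gap is 2.5 kcal/mol, and the lower barrier is the hydrogen member's.

For the phenoxy member the barrier at ωB97M-V/def2-TZVP is 49.8 kcal/mol, for the hydrogen member it is 47.4 kcal/mol; between the two lies a gap of 2.4 kcal/mol, the hydrogen member being the lower.

From M06-2X/def2-TZVP to ωB97M-V/def2-TZVP the phenoxy member's barrier moves by -0.8 kcal/mol and the hydrogen member's by -0.7 kcal/mol; the gap between the two, counted as the hydrogen member's barrier less the phenoxy member's, changes from -2.5 kcal/mol to -2.4 kcal/mol, by 0.1 kcal/mol.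

Across 213 counted pairs of 178 reactions in this class, the median size of a barrier's move is 1.1 kcal/mol, that of a gap's move 0.1 kcal/mol; 0.2 kcal/mol or less is the move of eight gaps in ten; where the gap is called at M06-2X/def2-TZVP, in 75 pairs, the order holds at ωB97M-V/def2-TZVP in 65, turns in none and is too close to call in 10; this pair is one of those counted.

With a further pair of the class in view, take the gap at M06-2X/def2-TZVP as the estimate of the gap at ωB97M-V/def2-TZVP, usually to within 0.2 kcal/mol; a barrier by itself moves by 1.1 kcal/mol in the median, at least twice as far as a gap (0.1 kcal/mol); what is counted is what the change of level does to a pair's gap, not the error of either level.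

For this pair the gap's move is 0.1 kcal/mol: within the 0.2 kcal/mol that covers eight cases of ten; the pair's order holds: the hydrogen member has the lower barrier at M06-2X/def2-TZVP and at ωB97M-V/def2-TZVP.

How often such an estimate holds was counted on some computed cases of the class; for further cases it may hold less often.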